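The question is how high the barrier of this step is, and how that number varies with the kind of energy, the level of theory and the medium. In `Fc1ccc([C:9]#[N+:1][CH2-:6])cc1` the carbon C9 bears a fluorophenyl group and is triply bonded to N1. N1 carries a positive formal charge and is bonded to the methylene carbon C6, which carries a negative formal charge. In `C=[C:2]=[CH2:8]` the central carbon C2 is double-bonded to the terminal methylene C8 and to a second terminal methylene. The step as drawn is `Fc1ccc([C:9]#[N+:1][CH2-:6])cc1.C=[C:2]=[CH2:8]>>C=[C:2]1[CH2:6][N:1]=[C:9](c2ccc(F)cc2)[CH2:8]1`.

The step drawn here, read from left to right, is a 1,3-dipolar cycloaddition of a nitrile ylide to an alkene.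

C9-C8 and C6-C2 form, C9-N1 drops to a double bond, and C8-C2 drops to a single bond. The drawn product holds a five-membered ring with a carbon-nitrogen double bond inside it and an exocyclic methylene on it.

The forecaster reasoned that the bare methylene end makes the dipole very nucleophilic. It argued that a small energy gap to the allene should keep the barrier down. The forecaster expected the fluorophenyl group to temper reactivity somewhat. It also expected the allene to bend its terminal carbon reluctantly. The forecaster reasoned that trading two pi bonds for two sigma bonds should release a great deal of energy. It thought that the pi bonds given up lay in a cumulene and a charge-separated dipole.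

Now the height of the barrier, starting from the bare energy: unless something else is named, an energy here is an electronic energy at ωB97M-V/def2-TZVP on geometries from B3LYP-D3(BJ)/def2-SVP in the gas phase and a barrier is counted from the separated molecules. The calculation finds a 9.5 kcal/mol barrier at ωB97M-V/def2-TZVP//B3LYP-D3(BJ)/def2-SVP in the gas phase, in electronic energy, above the separated molecules. The blind forecast of 8.0 kcal/mol for the barrier in electronic energy above the separated molecules at ωB97M-V/def2-TZVP//B3LYP-D3(BJ)/def2-SVP in the gas phase was 1.5 kcal/mol too low, which counts as a hit.

With zero-point energy the same saddle point has a 10.8 kcal/mol barrier at ωB97M-V/def2-TZVP//B3LYP-D3(BJ)/def2-SVP in the gas phase, in electronic energy with zero-point energy, above the separated molecules. Enthalpy gives a 10.3 kcal/mol barrier at ωB97M-V/def2-TZVP//B3LYP-D3(BJ)/def2-SVP in the gas phase, in enthalpy, above the separated molecules. Free energy gives a 21.4 kcal/mol barrier at ωB97M-V/def2-TZVP//B3LYP-D3(BJ)/def2-SVP in the gas phase, in free energy (harmonic, 1 atm), above the separated molecules. With the low modes treated after Grimme, the free energy comes to a 22.3 kcal/mol barrier at ωB97M-V/def2-TZVP//B3LYP-D3(BJ)/def2-SVP in the gas phase, in free energy (low modes after Grimme, 1 atm), above the separated molecules.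

A free energy for dissolved species refers to a standard state of unit molar concentration, where the gas-phase convention refers to a standard pressure. On the molar standard state the harmonic treatment yields a 19.5 kcal/mol barrier at ωB97M-V/def2-TZVP//B3LYP-D3(BJ)/def2-SVP in the gas phase, in free energy (harmonic, 1 M), above the separated molecules. The low modes after Grimme yield a 20.4 kcal/mol barrier at ωB97M-V/def2-TZVP//B3LYP-D3(BJ)/def2-SVP in the gas phase, in free energy (low modes after Grimme, 1 M), above the separated molecules.

The next variable is the level of theory. On the geometries optimised at B3LYP-D3(BJ)/def2-SVP, the saddle point's and those of the minima on both sides, the barrier in electronic energy above the separated molecules in the gas phase comes to 6.5 kcal/mol at B3LYP-D3(BJ)/def2-SVP, 7.5 kcal/mol at M06-2X/6-31G(d), 9.7 kcal/mol at ωB97X-D/6-311+G(d,p) and 9.5 kcal/mol at ωB97M-V/def2-TZVP. With B3LYP-D3(BJ)/def2-SVP as the reference, ωB97X-D/6-311+G(d,p)//B3LYP-D3(BJ)/def2-SVP gives a barrier, counted from the separated molecules, that is 3.2 kcal/mol higher, in electronic energy in the gas phase.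

The medium comes last. At B3LYP-D3(BJ)/def2-SVP, in electronic energy, a conductor-like polarizable continuum model of acetonitrile in place of the gas phase raises the barrier, counted from the separated molecules, by 1.3 kcal/mol. At B3LYP-D3(BJ)/def2-SVP, in electronic energy, the SMD (solvation model based on density) continuum model of acetonitrile in place of the gas phase raises the barrier, counted from the separated molecules, by 1.2 kcal/mol. At B3LYP-D3(BJ)/def2-SVP, in electronic energy, a conductor-like polarizable continuum model of toluene in place of the gas phase moves the barrier, counted from the separated molecules, by 0.7 kcal/mol: the two values count as about the same. At B3LYP-D3(BJ)/def2-SVP, in electronic energy, the SMD (solvation model based on density) continuum model of toluene in place of the gas phase moves the barrier, counted from the separated molecules, by 0.9 kcal/mol: the two values count as about the same.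

That leaves where the step leads. The step has a reaction energy of -79.6 kcal/mol at B3LYP-D3(BJ)/def2-SVP in the gas phase, in electronic energy, between the minima at the two ends of the path. It also has a reaction energy of -85.7 kcal/mol at ωB97M-V/def2-TZVP//B3LYP-D3(BJ)/def2-SVP in the gas phase, in electronic energy, between the minima at the two ends of the path. The two sides show a reaction energy of -88.0 kcal/mol at ωB97M-V/def2-TZVP//B3LYP-D3(BJ)/def2-SVP in the gas phase, in electronic energy, between the separate, relaxed molecules of the two sides. The blind forecast of -71.0 kcal/mol for the reaction energy in electronic energy between the separate, relaxed molecules of the two sides at ωB97M-V/def2-TZVP//B3LYP-D3(BJ)/def2-SVP in the gas phase was 17.0 kcal/mol too high.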